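The forecaster thought at once of the sulfur in `COC(=O)CC[S:9]C.COC(=O)[CH2:3][Cl:6]>>COC(=O)CC[S@@+:9](C)[CH2:3]C(=O)OC.[Cl-:6]` as the attacking atom. The step drawn here, read from left to right, is a bimolecular alkylation of a sulfide by an alkyl halide to a sulfonium salt. Partner A is `COC(=O)CC[S:9]C`, which bears S9, and partner B is `COC(=O)[CH2:3][Cl:6]`, which bears C3 and Cl6. S9 carries a methyl group and a chain. Two methylene groups separate S9 from the carbonyl carbon of the ester group on that chain. C3 is a methylene carbon that stands between Cl6 and the carbonyl carbon of a second ester group. Two neutral molecules stand on the left of the drawing, and a sulfonium cation and a chloride anion stand on the right. Two bonds are at stake: S9-C3 forms and C3-Cl6 breaks.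

To the forecaster the donor strength of S9 was that of an ordinary sulfide. The forecaster judged the remote ester group unable to enhance or diminish that strength much. The forecaster argued that the carbonyl group next to C3 should help in two ways. Its pi system should overlap with the forming and breaking bonds, and it should also draw electron density away from C3. Chloride was expected to be a moderate leaving group. The forecaster reasoned that the polar medium should stabilise the separating charges. The carbon-chlorine bond was expected to stretch well beyond its normal length at the saddle point. The forecaster expected the sulfur-carbon distance to stay long there, because sulfur has a large covalent radius. The forecaster assumed that both partial bonds would be about equally developed relative to their equilibrium lengths, and it concluded that the transition state should be central. The barrier was expected to include the entropic cost of bringing two molecules together. It should also include the incomplete solvation of the nascent ion pair. The forecaster concluded with one figure for the barrier in free energy.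

The calculated path can now be followed through its structures. The path runs in one stage. The bond that must break starts with a C3-Cl6 distance of 1.82 Å at the reactant end of the path. The bond that must form ends with an S9-C3 distance of 1.82 Å at the product end of the path. Between these two ends, the optimised saddle point has an S9-C3 distance of 2.45 Å at the transition state. The forecast of 2.40 Å for S9-C3 is 0.05 Å shorter than the calculated value and counts as a hit. The same saddle point has a C3-Cl6 distance of 2.33 Å. The forecast of 2.35 Å for C3-Cl6 is 0.02 Å longer than the calculated value and counts as a hit.

Distances give way now to the electrons of the same structure. The charges are IAO charges and the bond orders are of Wiberg's kind, in the IAO basis, at B3LYP-D3(BJ)/ma-def2-SVP (with p functions on hydrogen). The optimised saddle point carries S9-C3 with a bond order of 0.40 at the transition state and C3-Cl6 with a bond order of 0.45. Expressed as progress along the path, S9-C3 stands at 41% of its change in bond order, and C3-Cl6 stands at 54% of its change in bond order. On average the two forming and breaking bonds stand at 48% of their change in bond order. The blind forecast that the transition state would be central holds: this is a central transition state.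

The charges of the three reacting atoms complete the account of the structures. The path starts with 0.05 e on S9 at the reactant end of the path, -0.25 e on C3 and -0.13 e on Cl6. The saddle point carries 0.31 e on S9 at the transition state, -0.19 e on C3 and -0.58 e on Cl6. Counted over whole molecules, partner A has given up 0.39 e of charge at the transition state, and partner B has taken up 0.39 e of charge at the transition state.

The energies remain. The level is M06-2X/def2-TZVP//B3LYP-D3(BJ)/ma-def2-SVP (with p functions on hydrogen) in a conductor-like polarizable continuum model of acetonitrile and the energies are given in free energy (low modes after Grimme, 1 M), unless something else is named; a barrier is counted from the separated molecules; the geometries were optimised in that medium too. The separate partners offer two frontier orbitals of interest: the calculation places the HOMO of partner A at -6.3 eV at B3LYP-D3(BJ)/ma-def2-SVP (with p functions on hydrogen) and the LUMO of partner B at -0.5 eV at B3LYP-D3(BJ)/ma-def2-SVP (with p functions on hydrogen). The gap from the HOMO of partner B to the LUMO of partner A at B3LYP-D3(BJ)/ma-def2-SVP (with p functions on hydrogen), 7.7 eV, is larger than the gap from the HOMO of partner A to the LUMO of partner B at B3LYP-D3(BJ)/ma-def2-SVP (with p functions on hydrogen), 5.8 eV. For the step as a whole, the two sides of the drawing stand apart by a reaction energy of 8.8 kcal/mol in free energy (low modes after Grimme, 1 M) between the separate, relaxed molecules of the two sides at M06-2X/def2-TZVP//B3LYP-D3(BJ)/ma-def2-SVP (with p functions on hydrogen) in a conductor-like polarizable continuum model of acetonitrile. The continuum medium enters the height of the saddle point as well. Going from the gas phase to a conductor-like polarizable continuum model of acetonitrile at B3LYP-D3(BJ)/ma-def2-SVP (with p functions on hydrogen), both on the geometries optimised in a conductor-like polarizable continuum model of acetonitrile, in electronic energy, lowers the barrier, counted from the separated molecules, by 7.6 kcal/mol. The height itself comes last, level by level. Keeping the structures of the saddle point and of the minima on both sides as B3LYP-D3(BJ)/ma-def2-SVP (with p functions on hydrogen) gave them, the barrier in free energy (low modes after Grimme, 1 M) above the separated molecules in a conductor-like polarizable continuum model of acetonitrile is 21.3 kcal/mol at B3LYP-D3(BJ)/ma-def2-SVP (with p functions on hydrogen), 26.7 kcal/mol at PBE0-D3(BJ)/def2-TZVP, 30.8 kcal/mol at ωB97M-V/def2-TZVP, 31.9 kcal/mol at ωB97X-D/def2-TZVP and 31.4 kcal/mol at M06-2X/def2-TZVP. The blind forecast of 24.0 kcal/mol for the barrier in free energy (low modes after Grimme, 1 M) above the separated molecules at M06-2X/def2-TZVP//B3LYP-D3(BJ)/ma-def2-SVP (with p functions on hydrogen) in a conductor-like polarizable continuum model of acetonitrile lies 7.4 kcal/mol under the calculated value.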